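The ring of atoms in which the bonds change has six members at the saddle point, and it can be traced in the reaction as drawn: `Cl[C:5](=[CH2:3])[CH:1]=[O:2].C1CO[CH:8]=[CH:9]C1>>Cl[C:5]1=[CH:1][O:2][C@H:9]2CCCO[C@H:8]2[CH2:3]1`. Going round it, C3, C5, C1 and O2 come from the open-chain partner, and C8 and C9 come from the cyclic one. Take the open chain. C3 is a methylene end, doubly bonded to C5. C5 carries the chlorine and is singly bonded to C1. C1 bears one hydrogen and is doubly bonded to O2. So this chain of four atoms has a double bond at each end and a single bond in the middle. Now the cyclic partner: a six-membered ring with one oxygen and three methylene groups, whose only double bond is C8-C9. C8 is the carbon joined to the ring oxygen, and C9 is joined to a methylene group.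

The drawn product says which end of the chain goes where: C3 ends up on C8, and O2 ends up on C9. Two bonds form, C3-C8 and O2-C9. The chain then has to reorganise: C5-C1 rises to a double bond, and C3-C5 and C1-O2 each drop to a single bond. C8-C9 drops to a single bond as well. Three double bonds go in and one comes out, and that one lies between C5 and C1, with the chlorine still on C5. The product has two six-membered rings sharing C8-C9: the original one with its ring oxygen, and a new one holding O2, C1, C5, C3, C8 and C9. C3 has become a ring methylene, and C8 and C9 each keep one hydrogen and are drawn as stereocentres. The transition state on this path is the exo one.

How high is the barrier to this bicyclic product? No structure was relaxed in a solvent: each number there rests on single points at the gas-phase geometries and is set against the gas phase; energies are electronic, at B3LYP-D3(BJ)/def2-SVP, the barrier counted from the complex of the two partners; 0.5 kcal/mol or less counts as about the same. For this ring closure the calculation finds a barrier of 28.7 kcal/mol in the gas phase. With the conductor-like model, acetonitrile lowers the barrier by 1.2 kcal/mol; toluene lowers it by 0.6 kcal/mol. With SMD, acetonitrile lowers the barrier by 1.7 kcal/mol; toluene lowers it by 0.9 kcal/mol. Which of the two continuum models is used, the conductor-like one or SMD, moves the barrier by no more than 0.5 kcal/mol for either solvent. By charge is meant the IAO charge. The labelled atoms are C1, O2, C3, C5, C8 and C9 as drawn; at them C3-C8 and O2-C9 form, C5-C1 rises to a double bond, and C3-C5, C1-O2 and C8-C9 each drop to a single bond. The labelled atoms bear 0.20 e less charge, whatever its sign, at the transition state than at the reactant end of the path. Of every 100 steps computed alike whose labelled atoms bear over 0.10 e less charge, signs aside, at the transition state, acetonitrile in the conductor-like model lowers the barrier in 31, leaves it about the same in 36 and raises it in 33: this step is one of the 31 with the lower barrier; in SMD acetonitrile lowers this step's barrier.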